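Seeing `C(/C=C/C(=O)/[CH:7]=[CH:5]/C)=C/C=C.[CH:3]1=[CH:6][CH:2]=[CH:9]C1.c1c(C(F)(F)F)cc(C(F)(F)F)cc1NC(Nc1cc(C(F)(F)F)cc(c1)C(F)(F)F)=S>>[C@H:9]12[CH:2]=[CH:6][C@@H:3](C2)[C@H:5]([C@@H:7]1C(=O)/C=C/C=C\C=C)C.N(C(Nc1cc(C(F)(F)F)cc(c1)C(F)(F)F)=S)c1cc(cc(c1)C(F)(F)F)C(F)(F)F`, the forecaster reasoned that the cyclopentadiene would add across the alkene of the substrate that carries the methyl group, while the diaryl thiourea would polarise the carbonyl group. It reasoned that the beta carbon C5 would have the largest coefficient in the lowest empty orbital, particularly once the carbonyl group was polarised. The C5-C3 bond should therefore run ahead. The alpha carbon C7 should lag because negative charge would build there and spread into the carbonyl group. The forecaster thought that the polarisation would widen the gap between the two bonds by stabilising enolate-like charge on the oxygen. The forecaster judged that the methyl group on C5 would oppose the lead of C5-C3 slightly by donating electron density. A clear gap in length between the two forming bonds was still expected at the saddle point. For the barrier, the forecaster argued that the locked cisoid diene ring would favour a low value. The methyl group on C5 should raise the barrier, and conjugation with the trienyl arm should reduce the electrophilicity of the ketone a little. Activation by the diaryl thiourea should lower the barrier.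

This is a Diels-Alder reaction of an unsaturated carbonyl compound with a thiourea beside it. A neural network potential named OrbMol v2 supplied both geometries and energies. The potential aims to copy ωB97M-V with def2-TZVPD. A small network trained on like steps at the potential's target DFT level corrected geometries and energies alike. Counting starts at the starting minimum, with gas-phase electronic energy; in that minimum the molecules form one complex.

The drawn structures fix what has to change. In the product C5 is bonded to C3 and C7 is bonded to C9. C7-C5, C3-C6 and C2-C9 each drop to a single bond, and C6-C2 becomes double. The methyl group stands on C5, and the carbonyl group with its long unsaturated arm stands on C7. The methylene carbon of the cyclopentadiene bridges C3 and C9.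

The whole step carries an energy change of -19.2 kcal/mol from the first minimum to the last, with the products together as one complex. To get there the reactants face an activation barrier of 16.9 kcal/mol; the blind guess of 15.0 kcal/mol for the barrier turned out 1.9 kcal/mol too low. One conformer and arrangement of the partners was followed, and a lower one may exist.

Now the bonds themselves. The bond orders are Wiberg's, by GFN2-xTB. Among the bonds drawn in the reactants, the transition state shows a bond order of 1.39 for C7-C5 at the saddle point, a bond order of 1.39 for C3-C6 and a bond order of 1.38 for C6-C2. Beside these stands a bond order of 1.54 for C2-C9. The two new bonds are defined by the product, which has C5-C3 of length 1.56 Å at the end of the path and a C7-C9 distance of 1.58 Å at the path's product end. The saddle point carries a bond order of 0.45 for C5-C3. Its geometry gives C5-C3 at 2.00 Å at the saddle; the forecast of 2.10 Å for C5-C3 turned out 0.10 Å too long. The other new bond appears there with a bond order of 0.17 for C7-C9. The optimised structure has C7-C9 at 2.53 Å in the transition structure; the guess of 2.60 Å for C7-C9 came out 0.07 Å too long. Not drawn is a hydrogen bond at all three points, from a hydrogen on nitrogen of the diaryl thiourea to a carbonyl oxygen. Not drawn is a hydrogen bond at all three points, from another hydrogen on nitrogen of the diaryl thiourea to a carbonyl oxygen. The carbonyl group on the alkene lies under the diene (endo), and the other approach is not told here.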